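Let us begin with what sits on the reacting atoms in `c1(C)c(=O)[nH]c(=O)n([C@H]2C=C[C@](S2)(CO)[C:4]#[CH:6])c1.c1c([N:3]=[N+:1]=[N-:9])ccc(OC)c1>>c1(=O)[nH]c(n(cc1C)[C@@H]1S[C@]([c:4]2[cH:6][n:9][n:1][n:3]2-c2ccc(cc2)OC)(CO)C=C1)=O`. C6 is the terminal carbon of the alkyne, and it bears a hydrogen. C4, its partner in the triple bond, is attached to a ring carbon that also carries a hydroxymethyl group and the ring sulfur. On the anisyl azide, N3 carries the aromatic ring, which has a methoxy group at the para position. N1 is the central nitrogen, and N9 is the terminal one, with no substituent.

The drawing shows a cycloaddition of an azide to a terminal alkyne that gives the 1,5-triazole.

Two bonds form, C6-N9 and C4-N3. The drawing shows no bond that breaks. The drawn pairing brings the substituted carbon C4 onto the substituted nitrogen N3, and the bare C6 onto the bare N9. In the product, the anisyl ring and the sulfur ring stand on neighbouring atoms of a new five-membered ring.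

So we have some open questions. At the transition state, which of the two new contacts is the longer? How much bond order has each gained there? What has become of the triple bond and of the bonds within the azide? And how high is the step? Behind the energies and geometries stands the neural network potential OrbMol v2. The potential imitates ωB97M-V with def2-TZVPD. Energies and geometries both include a correction from a small network taught on related steps at the potential's target DFT level.

Take the lengths. C4-N3 at the transition state, 2.17 Å, is longer than C6-N9, 2.08 Å. For comparison, the product shows C6-N9 measuring 1.36 Å at the path's end and C4-N3 measuring 1.36 Å at the product end of the path.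

Now for bond orders, where we note that Wiberg bond orders and charges are from GFN2-xTB. The saddle point has a C6-N9 bond order of 0.31 at the saddle and a C4-N3 bond order of 0.24. Turning to the substrate, we find a C6-C4 bond order of 2.55. Within the anisyl azide, the same structure has an N3-N1 bond order of 1.46 and an N1-N9 bond order of 2.06.

On to the energies: the zero is the complex of both partners, with gas-phase electronic energy.

How high is the step? The computation gives a barrier that comes to 25.9 kcal/mol. And where does the step finish? For that we have an energy of reaction of -62.0 kcal/mol from the first minimum to the last. One conformer and arrangement of the partners was followed, and a lower one is not ruled out.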